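The bonds to make and break are named on the reaction `N[CH2:6]O.C=[C:2](C)[C:1](C)=O>>C[C:1](=O)[C@H:6](N)O.C=[CH:2]C`: H6-C2 and C6-C1 form, C6-H6 and C1-C2 break. This step is classed by the bonds that change in it: a carbon-carbon bond forms, a carbon-hydrogen bond forms, a carbon-carbon bond breaks and a carbon-hydrogen bond breaks; the other members are steps that start from two molecules, taken from a public data set and computed anew, that share this pattern. For the class it counts which bonds change and which of them share an atom, nothing else in the molecules; no member has more than 10 non-hydrogen atoms. One reactant, `N[CH2:6]O`, is aminomethanol: its one carbon, C6, carries an amino group, a hydroxyl group and two hydrogens, of which H6 is the one transferred. The other reactant, `C=[C:2](C)[C:1](C)=O`, is an unsaturated ketone. Its carbonyl carbon, C1, carries the ketone oxygen and a methyl group and is joined to C2. C2 carries a methyl group and a methylene end attached by a double bond. Neither C1 nor C2 bears a hydrogen as drawn. At the saddle point, C6, H6, C2 and C1 form a ring of four atoms. New in `C[C:1](=O)[C@H:6](N)O` is the C6-C1 bond: the ketone carbon C1 now bears C6, and C6, with its amino group, its hydroxyl group and one hydrogen, is drawn as a stereocentre of a single configuration. New in `C=[CH:2]C`, which is propene, is the former H6 on C2.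

The geometries come from B3LYP-D3(BJ)/def2-SVP; the barriers, electronic energies in the gas phase, count from the separated molecules. +1.0 kcal/mol: by so much this step's barrier moves from M06-2X/def2-TZVP, 78.1 kcal/mol, to ωB97M-V/def2-TZVP, 79.1 kcal/mol. In its class, 86 steps computed alike, the same change comes to +1.5 kcal/mol in the median and to between +0.8 kcal/mol and +1.9 kcal/mol in eight of ten: this step lies inside that span. The barrier at M06-2X/def2-TZVP with the class's median added came within 0.7 kcal/mol of the barrier at ωB97M-V/def2-TZVP in eight of ten or more of these steps: allow for as much on a next step of the class. With nothing added this step's barriers at M06-2X/def2-TZVP and at ωB97M-V/def2-TZVP lie 1.0 kcal/mol apart; the sum with the median, 79.6 kcal/mol, is 0.5 kcal/mol off, within the allowance. The 86 steps counted include this step.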